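`BrC=[C:8]=[O:1].C[C:3](F)=[C:6]=O`

A bromine atom and a hydrogen atom sit on the carbon next to C8 in the ketene `BrC=[C:8]=[O:1]`, where C8 is the central carbon and O1 the oxygen double-bonded to it. A fluorine atom and a methyl group sit on C3 in the ketene `C[C:3](F)=[C:6]=O`, where C3 is the terminal carbon and C6 the central carbon, and C6 carries an oxygen with no label. The product as drawn is `C[C@@:3]1(F)/[C:8](=C\Br)[O:1][C:6]1=O`. As drawn, from left to right, this step is a [2+2] cycloaddition of two ketenes to a 4-alkylidene beta-lactone (the diketene type). The bromine-bearing ketene contributes its C8 and O1 to the reacting atoms, the fluorine-bearing ketene its C3 and C6. Two bonds form. The bond C3-C8 forms between the terminal carbon of the fluorine-bearing ketene and the central carbon of the bromine-bearing ketene. The bond C6-O1 forms between the central carbon of the fluorine-bearing ketene and the oxygen of the bromine-bearing ketene. C3-C6, drawn double in the reactant, drops to a single bond, and C8-O1, also drawn double, drops to a single bond. No bond breaks as drawn. The double bond from C6 to its unlabelled oxygen and the double bond from C8 to the bromine-bearing carbon stand unchanged. New in the product is a four-membered ring of C3, C8, O1 and C6, in which C3 is a stereocentre bearing the methyl group and the fluorine atom, C8 carries the exocyclic double bond, C6 is the lactone carbonyl carbon and O1 is the ring oxygen. Geometries from B3LYP-D3(BJ)/def2-SVP; on them electronic energies in the gas phase, barriers from the separated molecules. Between M06-2X/def2-TZVP and ωB97M-V/def2-TZVP this step's barrier moves by -0.9 kcal/mol: from 15.0 kcal/mol to 14.1 kcal/mol. Over 266 steps of the class, computed alike, that change has a median of -0.9 kcal/mol; its middle eight tenths run from -1.8 kcal/mol to -0.3 kcal/mol: this step lies inside that span. The barrier at M06-2X/def2-TZVP with the class's median added came within 0.9 kcal/mol of the barrier at ωB97M-V/def2-TZVP in eight of ten or more of these steps: allow for as much on a next step of the class. For this step the sum is 14.1 kcal/mol and the barrier at ωB97M-V/def2-TZVP 14.1 kcal/mol: 0.0 kcal/mol apart, within the allowance.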